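`C[C@@H:7]1[C:6](c2ccccc2F)=[CH:1][CH2:5][S:2]1(=O)=O`

A methyl group on C7 and, on the neighbouring C6, a phenyl ring with fluorine at an ortho position are the substituents that stand at the reacting atoms of `C[C@@H:7]1[C:6](c2ccccc2F)=[CH:1][CH2:5][S:2]1(=O)=O>>C/[CH:7]=[C:6](/c1ccccc1F)[CH:1]=[CH2:5].O=[S:2]=O`. The step drawn here, read from left to right, is a cheletropic loss of sulfur dioxide from a 3-sulfolene to a diene.

The reactant `C[C@@H:7]1[C:6](c2ccccc2F)=[CH:1][CH2:5][S:2]1(=O)=O` is a five-membered ring, closed through S2, C7, C6, C1 and C5. S2 carries two oxygens, each drawn with a double bond, and its two remaining bonds run to the carbons on either side of it, C7 and C5. These two carbons differ as drawn. C7 is a stereocentre, bearing the methyl group, one hydrogen, S2 and C6; C5 is a methylene carbon with two hydrogens, bonded to S2 and C1. Between them lies the ring's double bond, joining C6 to C1, with the aryl group on C6 and one hydrogen on C1. The fluorine stands on the aryl ring, on the carbon adjacent to the one bonded to C6, and is itself no reacting atom. The two bonds to sulfur are unlike in their substitution: C7-S2 joins sulfur to a carbon with a methyl group, C5-S2 to a carbon with none.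

In the step, C7-S2 breaks and C5-S2 breaks, and S2 departs with both its oxygens as `O=S=O`. C7-C6 rises to a double bond, C1-C5 rises to a double bond, and C6-C1 drops to a single bond. The ring is gone in `[CH2:5]=[CH:1]/[C:6](=[CH:7]\C)c1ccccc1F`: an open chain whose new double bonds put the methyl group and one hydrogen on C7 and leave C5 a terminal methylene, with the aryl group still on C6.

Barriers from the reactant at its lowest located minimum, in electronic energy, in the gas phase, on geometries optimised at B3LYP-D3(BJ)/def2-SVP. +2.2 kcal/mol: by so much this step's barrier moves from M06-2X/def2-TZVP, 36.1 kcal/mol, to ωB97M-V/def2-TZVP, 38.3 kcal/mol. That move has a median of +2.1 kcal/mol in its class (477 steps computed alike) and runs from +1.7 kcal/mol to +2.7 kcal/mol in eight of ten: this step lies inside that span. What to allow for on a next step of this class computed alike: 0.6 kcal/mol around the barrier at M06-2X/def2-TZVP with the class's median added, as in eight of ten or more of these steps. This step's own sum, 38.2 kcal/mol, misses its barrier at ωB97M-V/def2-TZVP by 0.1 kcal/mol: within the allowance.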